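`O=[C:4]=[CH:9]Cl.C1CCC(C[CH:2]=[O:3])C1`

Student: If the chlorine on C9 of `O=[C:4]=[CH:9]Cl` is swapped for the fluorine of `O=C=CF`, what happens in the reaction with `[O:3]=[CH:2]CC1CCCC1`?

Tutor: Start with the drawings. C9 bears one hydrogen and the halogen, and it is double-bonded to C4, which also holds a terminal oxygen. In the other partner, C2 bears one hydrogen and the cyclopentylmethyl group, and it is double-bonded to O3. Call the two reactions the chloro member and the fluoro member. The one change sits directly on C9, an atom that gains a bond, and C4 is its neighbour. In the step itself, C9-C2 forms and C4-O3 forms, while C9-C4 drops to a single bond and C2-O3 drops to a single bond.

That leaves three questions. How high is the barrier in each member? What happens at C9-C2, on the halogen's own carbon? And what happens at C4-O3, one atom away from it?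

Take the energies now: the level is ωB97M-V/def2-TZVP//B3LYP-D3(BJ)/def2-SVP in the gas phase and the energies are given in electronic energy, unless something else is named; a barrier is counted from the complex of the two partners. In the calculation, going from the fluoro member to the chloro member raises the barrier in electronic energy above the complex of the two partners at ωB97M-V/def2-TZVP//B3LYP-D3(BJ)/def2-SVP in the gas phase by 3.4 kcal/mol, from 17.2 kcal/mol to 20.6 kcal/mol.

Now look at the two transition states. For what comes next, charges are IAO charges and bond orders are Wiberg bond orders in the IAO basis, at B3LYP-D3(BJ)/def2-SVP. In the optimised structures, the transition state is early in both members. The new bond on the halogen's own carbon is C9-C2, and here the computed result is that the two members are about the same in the share of its change in bond order that C9-C2 has made, the charge on C2 and the charge on O3, all at the transition state.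

Now the atom that carries the halogen: the charge on C9 at the transition state of the fluoro member, -0.05 e, is more positive than that at the transition state of the chloro member, -0.35 e. Its neighbour comes next: the charge on C4 at the transition state of the chloro member, 0.44 e, is more positive than that at the transition state of the fluoro member, 0.41 e. At the second new bond, the calculation finds that the share of its change in bond order that C4-O3 has made at the transition state of the fluoro member, 40%, is smaller than that at the transition state of the chloro member, 51%.

Both paths end in a closed ring, `O=C1O[C@@H](CC2CCCC2)[C@@H]1Cl` and `O=C1O[C@@H](CC2CCCC2)[C@@H]1F`. Counting to those ends, the computed result is that the reaction energy in electronic energy between the minima at the two ends of the path at ωB97M-V/def2-TZVP//B3LYP-D3(BJ)/def2-SVP in the gas phase for the chloro member, -34.2 kcal/mol, is higher than that for the fluoro member, -39.3 kcal/mol.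

Does the progress of C4-O3 at the transition state go along with the barrier here?

In this pair the lower barrier in electronic energy above the complex of the two partners at ωB97M-V/def2-TZVP//B3LYP-D3(BJ)/def2-SVP in the gas phase goes with the smaller share of its change in bond order that C4-O3 has made at the transition state.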